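Bonds to make and break in `FC(F)(F)/C=[C:4](/[NH+:9]1CCC1)[O-:1].[OH2:3]>>FC(F)(F)/C=[C:4](/[N:9]1CCC1)[OH:1].[OH2:3]`: H9-O3 and O1-H3 form, H9-N9 and O3-H3 break. Two bonds form and two break. The left-hand molecule carries a formal plus charge on N9 and a formal minus charge on O1, both atoms attached to C4. The water molecule is the go-between: O3 hands H3 to O1 and takes H9 from N9. On the product side the molecule is neutral, O1 carries the former H3, and N9 has no hydrogen. The water is water again, with H9 in place of H3. The ring on the left has four atoms, three carbons and one nitrogen, and stays closed on both sides of the arrow. The trifluoromethyl group sits on the carbon double-bonded to C4 on both sides as well.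

As drawn, from left to right, this step is a proton transfer step of an addition of a nitrogen nucleophile to a heterocumulene (the proton moves in the zwitterion over one relay molecule).

Open questions for these notes: this is one saddle point, yet several numbers can be called its barrier. How high is it in bare electronic energy? Where does it land once zero-point energy comes in, then enthalpy, then free energy? What do the treatment of low modes and the standard state do to it? And where does the step end?

Convention for what comes next: energies are given in electronic energy at ωB97M-V/def2-TZVP//B3LYP-D3(BJ)/ma-def2-SVP (with p functions on hydrogen) in a conductor-like polarizable continuum model of water and a barrier is counted from the separated molecules, unless something else is named; the geometries were optimised in that medium too.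

The bare number first: the calculation arrives at a barrier of 6.8 kcal/mol in electronic energy above the separated molecules at ωB97M-V/def2-TZVP//B3LYP-D3(BJ)/ma-def2-SVP (with p functions on hydrogen) in a conductor-like polarizable continuum model of water.

Zero-point energy is the next kind. With it, the saddle point stands at a barrier of 4.6 kcal/mol in electronic energy with zero-point energy above the separated molecules at ωB97M-V/def2-TZVP//B3LYP-D3(BJ)/ma-def2-SVP (with p functions on hydrogen) in a conductor-like polarizable continuum model of water. At B3LYP-D3(BJ)/ma-def2-SVP (with p functions on hydrogen) in a conductor-like polarizable continuum model of water, electronic energy with zero-point energy in place of electronic energy lowers the barrier, counted from the separated molecules, by 2.2 kcal/mol.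

Then enthalpy. The enthalpy of activation is the enthalpy of the saddle point minus the enthalpy of the separated molecules, each being electronic energy plus the vibrational, rotational and translational heat terms and the pressure-volume term. For this step the computed value is a barrier of 3.1 kcal/mol in enthalpy above the separated molecules at ωB97M-V/def2-TZVP//B3LYP-D3(BJ)/ma-def2-SVP (with p functions on hydrogen) in a conductor-like polarizable continuum model of water. At B3LYP-D3(BJ)/ma-def2-SVP (with p functions on hydrogen) in a conductor-like polarizable continuum model of water, enthalpy in place of electronic energy lowers the barrier, counted from the separated molecules, by 3.7 kcal/mol.

Next, the harmonic treatment yields a barrier of 15.0 kcal/mol in free energy (harmonic, 1 atm) above the separated molecules at ωB97M-V/def2-TZVP//B3LYP-D3(BJ)/ma-def2-SVP (with p functions on hydrogen) in a conductor-like polarizable continuum model of water. At B3LYP-D3(BJ)/ma-def2-SVP (with p functions on hydrogen) in a conductor-like polarizable continuum model of water, free energy (harmonic, 1 atm) in place of electronic energy raises the barrier, counted from the separated molecules, by 8.2 kcal/mol.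

Now the low modes. The treatment after Grimme yields a barrier of 14.8 kcal/mol in free energy (low modes after Grimme, 1 atm) above the separated molecules at ωB97M-V/def2-TZVP//B3LYP-D3(BJ)/ma-def2-SVP (with p functions on hydrogen) in a conductor-like polarizable continuum model of water. At B3LYP-D3(BJ)/ma-def2-SVP (with p functions on hydrogen) in a conductor-like polarizable continuum model of water, free energy (low modes after Grimme, 1 atm) in place of electronic energy raises the barrier, counted from the separated molecules, by 8.0 kcal/mol.

Last comes the standard state. With harmonic modes the saddle point stands at a barrier of 13.1 kcal/mol in free energy (harmonic, 1 M) above the separated molecules at ωB97M-V/def2-TZVP//B3LYP-D3(BJ)/ma-def2-SVP (with p functions on hydrogen) in a conductor-like polarizable continuum model of water. At B3LYP-D3(BJ)/ma-def2-SVP (with p functions on hydrogen) in a conductor-like polarizable continuum model of water, free energy (harmonic, 1 M) in place of electronic energy raises the barrier, counted from the separated molecules, by 6.3 kcal/mol. With the low modes after Grimme the figure is a barrier of 12.9 kcal/mol in free energy (low modes after Grimme, 1 M) above the separated molecules at ωB97M-V/def2-TZVP//B3LYP-D3(BJ)/ma-def2-SVP (with p functions on hydrogen) in a conductor-like polarizable continuum model of water. At B3LYP-D3(BJ)/ma-def2-SVP (with p functions on hydrogen) in a conductor-like polarizable continuum model of water, free energy (low modes after Grimme, 1 M) in place of electronic energy raises the barrier, counted from the separated molecules, by 6.1 kcal/mol.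

Where does the step lead?

The step has a reaction energy that comes to -4.4 kcal/mol in electronic energy between the minima at the two ends of the path at ωB97M-V/def2-TZVP//B3LYP-D3(BJ)/ma-def2-SVP (with p functions on hydrogen) in a conductor-like polarizable continuum model of water.

The path has a reaction energy that comes to -3.5 kcal/mol in electronic energy between the minima at the two ends of the path at B3LYP-D3(BJ)/ma-def2-SVP (with p functions on hydrogen) in a conductor-like polarizable continuum model of water.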